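Student: What changes in this step, bond by bond, and how do its two sides compare?

Tutor: Start with the groups at the reacting atoms in the drawing, `C[C:4](=[O:5])[SiH2:8]c1ccc(Br)cc1>>C[C:4][O:5][SiH2:8]c1ccc(Br)cc1`: a methyl group sits on C4, and Si8 carries two hydrogens and a bromophenyl ring, with the bromine para to silicon. The step drawn here, read from left to right, is a 1,2-shift of silicon from carbon to oxygen in an acylsilane.

On the left stands the acylsilane, with C4 as its carbonyl carbon: a double bond joins C4 to O5, and a single bond joins C4 to Si8. On the right stands an isomer of it, a silyl ether of a carbene, in which O5 links Si8 to C4. The new bond on the product side is Si8-O5. The bond gone from the reactant side is Si8-C4. C4-O5 drops to a single bond. Count the bonds at C4 on each side: four on the left, with the double bond taken twice, and two on the right, with no hydrogen on that carbon and no formal charge drawn. O5 has two bonds on either side: both go to C4 on the left, and on the right one goes to C4 and one to Si8.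

A reaction energy here is the product side's energy less the reactant side's, taken between the reactant and the product, each at its lowest located minimum; energies, geometries and harmonic frequencies alike come from B3LYP-D3(BJ)/def2-SVP, gas phase; throughout this class one molecule becomes another; 298.15 K, every species an ideal gas at 1 atm. In electronic energy the reaction energy is 32.7 kcal/mol, in free energy 31.9 kcal/mol: this step's correction comes to -0.8 kcal/mol. The number of molecules stays the same, so translation and nearly all rotation carry over: the entropy term alone comes to -0.3 kcal/mol; the rest of the correction, -0.5 kcal/mol, is zero-point energy and thermal enthalpy. Class aside, over 14,077 computed steps in which one molecule becomes another, none larger than 26 non-hydrogen atoms, the corrections have their median at 0.0 kcal/mol; -1.7 kcal/mol to +2.8 kcal/mol holds four in five; without a class to go by, the estimate is the electronic reaction energy itself, give or take 2.8 kcal/mol. Among 105 counted steps of this class the median correction is -0.8 kcal/mol; -1.5 kcal/mol to -0.1 kcal/mol holds four in five; this step's own correction lies inside that range. The reaction energy in free energy of a further step of this class is estimated by its electronic reaction energy less 0.8 kcal/mol, the margin being 0.7 kcal/mol (how far that range reaches from its median); the two margins come from how far the corrections scatter; the error of the level itself is in neither. This step by the coarser rule: 32.7 kcal/mol unchanged, against 31.9 kcal/mol from the calculation, a gap of 0.8 kcal/mol, inside that rule's margin of 2.8 kcal/mol. The class's rule on this step: 32.7 kcal/mol less 0.8 kcal/mol gives 31.9 kcal/mol, which is the computed value to the tenth; on this step the class's rule is the closer of the two.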